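The forecaster in this case could see the two structures and the bonds that change, and it could see no number from the calculation. The step as drawn is `O(C)c1cc(cc(c1OC)OC)/C(=C/[c:4]1cc2c(cco2)[c:6]([O:3][C:10]([CH:2]=[CH2:1])(C)C)[cH:9]1)F>>[O:3]=[C:6]1c2c(occ2)C=[C:4]([C@@H:9]1[CH2:1][CH:2]=[C:10](C)C)/C=C(/c1cc(c(OC)c(OC)c1)OC)F`.

The drawing shows a Claisen shift of an allyl aryl ether.

In the reactant, O3 links the ring carbon C6 to the tertiary carbon C10, which bears two methyl groups and a vinyl group made up of C2 and C1. The neighbouring ring carbon C9 bears a hydrogen, and this ring is fused to a furan. C10-O3 breaks and C1-C9 forms. In the product, C6 is a carbonyl carbon, C9 carries the chain that begins at C1, C1-C2 has become a single bond, and C2 and C10 are joined by a double bond.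

The forecaster reasoned that the benzene ring would be lost in this step and that the barrier would have to pay for that loss. The forecaster judged that the two methyl groups on C10 would lower the barrier. It thought they would weaken the carbon-oxygen bond and stabilise a partial positive charge on the allyl fragment. A gain in stability was expected from the new trisubstituted alkene. The forecaster reasoned that the fused furan would ease the cost slightly. The forecaster expected C10-O3 to stretch far because the tertiary centre would allow it. The forecaster expected C1-C9 to stay loose because an unhindered terminal carbon would be attacking a largely intact benzene ring. It pictured a loose transition state of allyl-cation and phenoxide character.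

Both energies and geometries stem from OrbMol v2, a neural network potential.

The measure is gas-phase electronic energy, from the starting minimum.

The calculation assigns the step a 29.7 kcal/mol barrier. A single initial conformer underlies the barrier.

The blind guess of 30.0 kcal/mol for the barrier was 0.3 kcal/mol too high.

For the overall change, the computed figure is a reaction energy that comes to 0.1 kcal/mol between the path's two minima.

GFN2-xTB gave the Wiberg bond orders.

The two ring bonds at C9 carry a bond order of 1.22 for C6-C9 in the transition structure and a bond order of 1.21 for C9-C4. The oxygen's bond to the ring has a bond order of 1.44 for O3-C6. Within the allyl unit, the two bonds show a bond order of 1.38 for C2-C10 and a bond order of 1.51 for C1-C2.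

The ether bond shows C10-O3 of length 1.46 Å at the reactant end. Against that stand a bond order of 0.28 for C10-O3 at the saddle and a C10-O3 distance of 2.09 Å at the saddle point. The guess of 2.35 Å for C10-O3 ended up 0.26 Å too long.

The new bond has a C1-C9 length of 1.56 Å at the product end of the path. Beside that value come a bond order of 0.33 for C1-C9 at the saddle and a C1-C9 distance of 2.20 Å at the saddle point. The forecast of 2.45 Å for C1-C9 proved 0.25 Å too long. The potential was trained to match ωB97M-V in def2-TZVPD. To agree with DFT on similar steps, the energy of the saddle point was lowered by three tenths of a kcal/mol.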